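`O=[C:6]=[CH:7]Br.COC(=O)[CH:1]=[O:2]`

Notes on this step, for later. Bromine sits on C7, the terminal carbon of the ketene, and C6 next to it carries the ketene oxygen. On the other partner, C1 is the aldehyde carbon, double-bonded to O2, with the ester group attached directly to C1.

As drawn: `O=[C:6]=[CH:7]Br.COC(=O)[CH:1]=[O:2]>>COC(=O)[C@@H:1]1[C@@H:7](Br)[C:6](=O)[O:2]1`.

As drawn, from left to right, this step is a [2+2] cycloaddition of a ketene with a carbonyl compound to a beta-lactone.

C7-C1 and C6-O2 are new bonds, while C7-C6 drops to a single bond and C1-O2 drops to a single bond.

The forecaster reasoned that C6 was strongly electrophilic, and that O2 should attack it. The forecaster argued that bromine on C7 should stabilize the charge building there, and that the bromoketene should be a better electrophile than the parent ketene. It expected the ester group on C1 to keep this carbonyl among the reactive partners for a ketene. The forecaster judged that the s-trans approach would give away some electronic contact between the partners. For the reaction energy, the forecaster reasoned that trading two pi bonds for two sigma bonds should pay. It expected the new four-membered ring to take some of that gain back, and it still expected a clearly downhill step.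

Now the climb. What follows is electronic energy at ωB97M-V/def2-TZVP on geometries from B3LYP-D3(BJ)/def2-SVP in the gas phase wherever nothing else is named, with each barrier counted from the separated molecules.

Here the calculation finds an 18.0 kcal/mol barrier in electronic energy above the separated molecules at ωB97M-V/def2-TZVP//B3LYP-D3(BJ)/def2-SVP in the gas phase.

The blind forecast of 29.0 kcal/mol for the barrier in electronic energy above the separated molecules at ωB97M-V/def2-TZVP//B3LYP-D3(BJ)/def2-SVP in the gas phase came out 11.0 kcal/mol too high.

Zero-point energy is the vibrational energy a molecule keeps even in its lowest vibrational state, which a bare electronic energy leaves out.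

The first rung of the ladder is a 19.5 kcal/mol barrier in electronic energy with zero-point energy above the separated molecules at ωB97M-V/def2-TZVP//B3LYP-D3(BJ)/def2-SVP in the gas phase. The following rung is an 18.8 kcal/mol barrier in enthalpy above the separated molecules at ωB97M-V/def2-TZVP//B3LYP-D3(BJ)/def2-SVP in the gas phase. Then comes a 31.8 kcal/mol barrier in free energy (harmonic, 1 atm) above the separated molecules at ωB97M-V/def2-TZVP//B3LYP-D3(BJ)/def2-SVP in the gas phase. Treating the low modes separately brings a 32.7 kcal/mol barrier in free energy (low modes after Grimme, 1 atm) above the separated molecules at ωB97M-V/def2-TZVP//B3LYP-D3(BJ)/def2-SVP in the gas phase. The final change is the standard state, which leaves a 29.9 kcal/mol barrier in free energy (harmonic, 1 M) above the separated molecules at ωB97M-V/def2-TZVP//B3LYP-D3(BJ)/def2-SVP in the gas phase and a 30.8 kcal/mol barrier in free energy (low modes after Grimme, 1 M) above the separated molecules at ωB97M-V/def2-TZVP//B3LYP-D3(BJ)/def2-SVP in the gas phase.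

Everything so far starts from the partners at infinite distance. The count can start elsewhere too.

From there the calculation has a 22.9 kcal/mol barrier in electronic energy above the complex of the two partners at ωB97M-V/def2-TZVP//B3LYP-D3(BJ)/def2-SVP in the gas phase. Beside it stands a 26.0 kcal/mol barrier in free energy (low modes after Grimme, 1 M) above the complex of the two partners at ωB97M-V/def2-TZVP//B3LYP-D3(BJ)/def2-SVP in the gas phase.

The step ends in the product ring, with a reaction energy of -33.9 kcal/mol in electronic energy between the minima at the two ends of the path at ωB97M-V/def2-TZVP//B3LYP-D3(BJ)/def2-SVP in the gas phase. Alongside that comes a reaction energy of -30.6 kcal/mol in electronic energy between the minima at the two ends of the path at B3LYP-D3(BJ)/def2-SVP in the gas phase. The remaining entry is a reaction energy of -39.0 kcal/mol in electronic energy between the separate, relaxed molecules of the two sides at ωB97M-V/def2-TZVP//B3LYP-D3(BJ)/def2-SVP in the gas phase.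

The blind forecast of -21.0 kcal/mol for the reaction energy in electronic energy between the separate, relaxed molecules of the two sides at ωB97M-V/def2-TZVP//B3LYP-D3(BJ)/def2-SVP in the gas phase came out 18.0 kcal/mol too high.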